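`COC(=O)[C:6]1=[C:3](c2ccccc2)[CH2:4][O:7][C:8](=O)[CH2:2]1`

Look first at what hangs on the ring. The reactant is a six-membered ring with one oxygen in it. C6 carries the ester group and C3 carries the phenyl group, and these two carbons share the ring double bond. C4 is a methylene joined to the ring oxygen O7. C2 is a methylene joined to C8, the ring carbonyl carbon, which is also bonded to O7. As drawn, the reaction is `COC(=O)[C:6]1=[C:3](c2ccccc2)[CH2:4][O:7][C:8](=O)[CH2:2]1>>COC(=O)[C:6]([C:3](c1ccccc1)=[CH2:4])=[CH2:2].O=[C:8]=[O:7]`.

The step drawn here, read from left to right, is a retro-hetero-Diels-Alder loss of carbon dioxide from a 3,6-dihydro-2-pyranone to a diene.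

Two bonds break, C2-C8 and C4-O7. C2-C6 and C3-C4 each rise to a double bond, and C6-C3 drops to a single bond. O7-C8 rises to a double bond in the carbon dioxide that leaves.

The forecaster reasoned that the barrier would be set mainly by the cost of stretching two ordinary single bonds while the new pi bonds were only partly formed. The forecaster reasoned that the ester and phenyl groups would end up conjugated with the new double bonds. It argued that these groups would force the diene to twist, and that the gain would be only partial. From the structures, the two new conjugated double bonds and a very stable carbon dioxide should roughly balance the loss of two sigma bonds. It expected the reaction to be slightly uphill in electronic energy.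

For the figures that come, energies are given in electronic energy at ωB97M-V/def2-TZVP//B3LYP-D3(BJ)/def2-SVP in the gas phase, unless something else is named, and a barrier is counted from the reactant at its lowest located minimum. The calculation finds a barrier of 49.4 kcal/mol in electronic energy above the reactant at its lowest located minimum at ωB97M-V/def2-TZVP//B3LYP-D3(BJ)/def2-SVP in the gas phase.

The blind forecast of 38.0 kcal/mol for the barrier in electronic energy above the reactant at its lowest located minimum at ωB97M-V/def2-TZVP//B3LYP-D3(BJ)/def2-SVP in the gas phase was 11.4 kcal/mol too low.

Next, zero-point energy comes in, and with it stands a barrier of 46.7 kcal/mol in electronic energy with zero-point energy above the reactant at its lowest located minimum at ωB97M-V/def2-TZVP//B3LYP-D3(BJ)/def2-SVP in the gas phase. Enthalpy brings a barrier of 46.9 kcal/mol in enthalpy above the reactant at its lowest located minimum at ωB97M-V/def2-TZVP//B3LYP-D3(BJ)/def2-SVP in the gas phase. Free energy with harmonic vibrations brings a barrier of 46.9 kcal/mol in free energy (harmonic, 1 atm) above the reactant at its lowest located minimum at ωB97M-V/def2-TZVP//B3LYP-D3(BJ)/def2-SVP in the gas phase. Handling the low modes after Grimme gives a barrier of 46.8 kcal/mol in free energy (low modes after Grimme, 1 atm) above the reactant at its lowest located minimum at ωB97M-V/def2-TZVP//B3LYP-D3(BJ)/def2-SVP in the gas phase.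

The standard state is the reference at which a free energy is counted: a fixed pressure for a gas, a fixed concentration for a dissolved species. On the concentration reference, the harmonic treatment has a barrier of 46.9 kcal/mol in free energy (harmonic, 1 M) above the reactant at its lowest located minimum at ωB97M-V/def2-TZVP//B3LYP-D3(BJ)/def2-SVP in the gas phase. The Grimme treatment on that reference has a barrier of 46.8 kcal/mol in free energy (low modes after Grimme, 1 M) above the reactant at its lowest located minimum at ωB97M-V/def2-TZVP//B3LYP-D3(BJ)/def2-SVP in the gas phase.

The last question is where the step leads. The path ends show a reaction energy in electronic energy between the minima at the two ends of the path at ωB97M-V/def2-TZVP//B3LYP-D3(BJ)/def2-SVP in the gas phase that comes to -2.2 kcal/mol. The geometry method gives a reaction energy in electronic energy between the minima at the two ends of the path at B3LYP-D3(BJ)/def2-SVP in the gas phase that comes to -2.6 kcal/mol. The separate molecules show a reaction energy in electronic energy between the separate, relaxed molecules of the two sides at ωB97M-V/def2-TZVP//B3LYP-D3(BJ)/def2-SVP in the gas phase that comes to 2.2 kcal/mol.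

The blind forecast of 5.0 kcal/mol for the reaction energy in electronic energy between the separate, relaxed molecules of the two sides at ωB97M-V/def2-TZVP//B3LYP-D3(BJ)/def2-SVP in the gas phase was 2.8 kcal/mol too high.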